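In the reaction `CCC/[N:9]=[CH:7]/[CH:3]=[CH:1]\[O:4][C:5](C)=O>>CCC[N:9](/[CH:7]=[CH:3]\[CH:1]=[O:4])[C:5](C)=O`, N9 carries a propyl group and O4 carries an acetyl group, with C5 as its carbonyl carbon. As drawn, from left to right, this step is a 1,5-shift of an acyl group from oxygen to nitrogen. The molecule on the left is an imine at its nitrogen end and an enol acetate at its oxygen end, with N9, C7, C3, C1 and O4 in one open chain and a single hydrogen on each of the three chain carbons. C5 bears a methyl group and a carbonyl oxygen besides its bond to O4. The molecule on the right is an open-chain enamide with an aldehyde at its other end: N9 is bonded to the propyl group, to C7 and to C5, and it has no hydrogen. C5 is the carbonyl carbon of an ester on the left and of an amide on the right. C1 is the aldehyde carbon. On the product side N9-C5 forms, and O4-C5 breaks. N9-C7 drops to a single bond. C7-C3 rises to a double bond. C3-C1 drops to a single bond. C1-O4 rises to a double bond. O4 is left as the aldehyde oxygen, bonded to C1 alone. Electronic energies in the gas phase are used throughout; a reaction energy is the difference between the reactant and the product, each at its lowest located minimum; one set of geometries, optimised at B3LYP-D3(BJ)/def2-SVP, serves both levels. For this step the calculation gives a reaction energy of -9.0 kcal/mol at B3LYP-D3(BJ)/def2-SVP and of -6.1 kcal/mol at B3LYP-D3(BJ)/def2-TZVP, a shift of +2.9 kcal/mol. In this class, with 156 steps counted, the shift has a median of +1.5 kcal/mol, eight of ten from +0.6 kcal/mol to +2.4 kcal/mol; this step is among those counted and lies over that span. For a further step in this class, the class's rule gives its reaction energy at B3LYP-D3(BJ)/def2-TZVP as the one at B3LYP-D3(BJ)/def2-SVP plus 1.5 kcal/mol, usually to within 0.9 kcal/mol, that span's farthest reach from its median; such a margin covers the move from one level to the other and says nothing of the error left at the second. This step by the rule: -9.0 kcal/mol plus 1.5 kcal/mol comes to -7.5 kcal/mol; the calculation at B3LYP-D3(BJ)/def2-TZVP has -6.1 kcal/mol, 1.4 kcal/mol away, outside the margin.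

How often such an estimate holds was counted on some computed cases of the class; for further cases it may hold less often.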